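Start with the drawing: `Fc1c(F)c(F)c([C:6]2=[CH:3][C@@H:5]3[CH:7]=[CH:8][C@H:4]2[CH2:2][CH2:10]3)c(F)c1F>>Fc1c(F)c(F)c(-[c:6]2[cH:3][cH:5][cH:7][cH:8][cH:4]2)c(F)c1F.[CH2:2]=[CH2:10]`. On the left, C6 carries the pentafluorophenyl group, and all five fluorines stand on that outer ring. C6 is double-bonded to C3, which bears only a hydrogen. Next to these two sit the bridgeheads: C4 is bonded to C6 and C5 to C3, each bridgehead with one hydrogen. C7-C8 is a double bond that links the bridgeheads, with C8 on C4 and C7 on C5. The third bridge is the saturated pair C2 and C10, two methylene groups, with C2 on C4 and C10 on C5.

On the right, the six carbons C3, C5, C7, C8, C4 and C6 make up a benzene ring that still holds the pentafluorophenyl group at C6, and C2 and C10 have left as ethylene. So two bonds must break, C5-C10 and C4-C2, and C2-C10 rises to a double bond. C5-C3, C5-C7, C6-C4 and C4-C8 gain double-bond character. C3-C6 and C8-C7 are drawn as double bonds on the left and as ring bonds of the arene on the right. As drawn, from left to right, this step is a retro-Diels-Alder loss of an alkene from a bicyclooctadiene to an arene.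

The saddle point and the minima on both sides were optimised at B3LYP-D3(BJ)/def2-SVP, and every other level here is a single point on those geometries. What is open? What does each of the other levels do to the barrier, how high is the barrier at each level, and what sign does the reaction energy carry at each?

For these notes, what follows is electronic energy at B3LYP-D3(BJ)/def2-SVP in the gas phase wherever nothing else is named, with each barrier counted from the reactant at its lowest located minimum. Shifts come ahead of the barriers, starting with the level nearest in name to the geometry's own. Here, set against B3LYP-D3(BJ)/def2-SVP, B3LYP/6-31G(d)//B3LYP-D3(BJ)/def2-SVP raises the barrier, counted from the reactant at its lowest located minimum, by 1.4 kcal/mol, both in electronic energy in the gas phase. For the other single point, set against B3LYP-D3(BJ)/def2-SVP, PBE0-D3(BJ)/def2-TZVP//B3LYP-D3(BJ)/def2-SVP raises the barrier, counted from the reactant at its lowest located minimum, by 3.7 kcal/mol, both in electronic energy in the gas phase.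

Now the barriers themselves, same order of levels, opening with the geometry's own. The barrier in electronic energy above the reactant at its lowest located minimum in the gas phase, always with the saddle point and the minima on both sides as optimised at B3LYP-D3(BJ)/def2-SVP, comes to 29.7 kcal/mol at B3LYP-D3(BJ)/def2-SVP, 31.0 kcal/mol at B3LYP/6-31G(d) and 33.4 kcal/mol at PBE0-D3(BJ)/def2-TZVP.

Last, the two sides of the step, with the arene and ethylene apart from each other. The calculation arrives at a reaction energy in electronic energy between the separate, relaxed molecules of the two sides at B3LYP-D3(BJ)/def2-SVP in the gas phase that comes to -0.6 kcal/mol. Next comes a reaction energy in electronic energy between the separate, relaxed molecules of the two sides at B3LYP/6-31G(d)//B3LYP-D3(BJ)/def2-SVP in the gas phase that comes to -7.7 kcal/mol. The third entry is a reaction energy in electronic energy between the separate, relaxed molecules of the two sides at PBE0-D3(BJ)/def2-TZVP//B3LYP-D3(BJ)/def2-SVP in the gas phase that comes to 4.6 kcal/mol.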